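How do I read this step from its structures, and what margin do I keep on a further step of the same kind?

Take the drawing and look at the groups on the reacting atoms: `C/[N:6]=[N+:9](\C)[N-:4]C(=O)C(F)(F)F.CO/[CH:2]=[CH:8]/C>>CO[C@H:2]1[N:4](C(=O)C(F)(F)F)[N:9](C)[N:6](C)[C@@H:8]1C`.

As drawn, from left to right, this step is a 1,3-dipolar cycloaddition of an azimine to an alkene.

On the left stands the azimine, a chain of three nitrogens running N6, N9, N4. N6 carries a methyl group and is drawn with a double bond to N9, which carries a second methyl group and the formal positive charge. N4 carries the formal negative charge and bears a trifluoroacetyl group, whose carbonyl carbon is attached directly to N4 and holds the trifluoromethyl group.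

Beside it stands the alkene, with its double bond between C2 and C8. C2 bears a methoxy group and one hydrogen; C8 bears a methyl group and one hydrogen. The methoxy and methyl groups are drawn trans across that double bond.

On the right stands one neutral molecule, a saturated five-membered ring of C2, N4, N9, N6 and C8. Two bonds are new. N6-C8 forms between the methyl-bearing nitrogen at one end of the chain and the methyl-bearing carbon of the alkene. N4-C2 forms between the acylated nitrogen at the other end and the methoxy-bearing carbon. N6-N9 drops to a single bond, and C8-C2 drops to a single bond. The formal charges on N9 and N4 are gone. C2 and C8 are stereocentres in the product, each with its configuration drawn.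

Electronic energies in the gas phase are used throughout; a reaction energy is the difference between the separate, relaxed molecules of the two sides; one set of geometries, optimised at B3LYP-D3(BJ)/def2-SVP, serves both levels. From B3LYP-D3(BJ)/def2-SVP to ωB97M-V/def2-TZVP this step's reaction energy goes from -45.0 kcal/mol to -47.6 kcal/mol: a shift of -2.6 kcal/mol. For this class (232 counted steps), the median shift is -1.5 kcal/mol, with eight of ten between -2.9 kcal/mol and -0.2 kcal/mol; this step, one of those counted, lies inside that span. Given a further step of the class, take 1.5 kcal/mol off the value at B3LYP-D3(BJ)/def2-SVP, and the result estimates its reaction energy at ωB97M-V/def2-TZVP, usually to within 1.4 kcal/mol, as far as that span reaches from the median; the margin is on the shift between the two levels alone, not on how accurate either level is. Applied to this step, the rule turns -45.0 kcal/mol into -46.5 kcal/mol (less 1.5 kcal/mol), where ωB97M-V/def2-TZVP gives -47.6 kcal/mol, 1.1 kcal/mol away, inside the margin.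

How often such an estimate holds was counted on some computed cases of the class; for further cases it may hold less often.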